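Let us take this case as somebody with pencil and paper would. What could the forecaster see? The two drawn structures, the list of bonds that change, and the level and medium of the calculation. What could it not see? Any number that the calculation produced.

Look at the reactant yourself: `C=[C:3]([O:2]C)/[CH:6]=[CH:4]\C(C)C`. The methoxy oxygen O2 is bonded to C3, and C3 is bonded to C6, which is double-bonded to C4, the carbon that bears the isopropyl group. Now the product: `C=[C:3]=[CH:6][CH:4](C(C)C)[O:2]C`. There O2 is bonded to C4. Between the two pictures C3-O2 breaks and C4-O2 forms. C6-C4 drops to a single bond, and C3-C6 rises to a double bond. How many atoms take part? Four, namely C3, C6, C4 and O2, and at the saddle point they make up a ring of four atoms.

How did the forecaster get from here to its guesses? The forecaster reasoned that a shift through a ring of four atoms should be difficult, with the oxygen partly detached from one carbon and partly attached to the other. It thought that an oxygen lone pair could ease this by beginning the new bond. It also expected the loss of conjugation between the methoxy group and the diene to add to the cost, so the barrier should be high. The forecaster judged that the product would lie only somewhat above the reactant, so the transition state should be central. For the two carbon-oxygen distances it expected both to be stretched to much the same length, with the forming one the longer of the two.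

Now to the saddle point as calculated. What does the geometry show? It shows C4-O2 at 2.10 Å and C3-O2 at 2.09 Å at the transition state. Before any bond order, a word on definitions: charges are IAO charges and bond orders are Wiberg bond orders in the IAO basis, at B3LYP-D3(BJ)/def2-SVP on the data set's geometries. The calculation gives a C4-O2 bond order of 0.43 at the transition state and a C3-O2 bond order of 0.36. On how far each has come: C4-O2 stands at 44% of its change in bond order, and C3-O2 stands at 66% of its change in bond order. For the pair as a whole, on average the two forming and breaking bonds stand at 55% of their change in bond order.

How high is the saddle point? First the convention: what follows is electronic energy at B3LYP-D3/TZVP in the gas phase wherever nothing else is named, with each barrier counted from the reactant as the data set optimised it on its own. The energies are the RGD1 data set's own, at B3LYP-D3/TZVP; the set assigned the saddle point to this reaction with a trained classifier and reports no path followed from it at a DFT level; bond orders and charges are ours, at B3LYP-D3(BJ)/def2-SVP on the data set's geometries. The calculation gives a 74.8 kcal/mol barrier in electronic energy at B3LYP-D3/TZVP in the gas phase (above the reactant as the data set optimised it on its own). Between the two sides it gives a 15.8 kcal/mol reaction energy in electronic energy at B3LYP-D3/TZVP in the gas phase (between the molecules of the two sides, each as the data set optimised it on its own). For the way back it gives a 59.0 kcal/mol reverse barrier in electronic energy at B3LYP-D3/TZVP in the gas phase (above the product as the data set optimised it on its own).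

You now have everything needed to go through the items one by one. On the forming bond: the blind forecast of 2.05 Å for C4-O2 at the transition state came out 0.05 Å too short, which counts as a hit. On the breaking bond: the forecast of 1.98 Å for C3-O2 came out 0.11 Å too short, which counts as a hit. On the position of the saddle point: the blind forecast that the transition state would be central holds: this is a central transition state. On the barrier: the blind forecast of 45.0 kcal/mol for the barrier in electronic energy at B3LYP-D3/TZVP in the gas phase (above the reactant as the data set optimised it on its own) came out 29.8 kcal/mol too low.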